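I start with what the forecaster could see: the drawn structures, the list of bonds that change, the level and the medium. What it could not see is any number of the calculation. I put myself in the same seat.

The reactant is `C(O[C:1]#[CH:2])[NH:7][CH2:3][CH3:4]`. An ethyl group hangs on N7. The alkyne is C1 and C2, with an oxygen on C1. The products are `C1O[C:1](=[CH2:2])[NH:7]1` and `[CH2:4]=[CH2:3]`. I read off the changes. C4-H4 breaks. C2-H4 forms. C3-N7 breaks. N7-C1 forms, so a ring closes in the first product. The reacting atoms at the transition state form a ring of six.

Now the forecaster's line of thought. The forecaster pictured one six-centred event in which the hydrogen would migrate while ethylene departs and the nitrogen closes onto the alkyne. It reasoned that two sigma bonds would have to give way at once, and that the alkyne would have to bend to take both the hydrogen and the nitrogen. The forecaster judged that ring closure would help only by preorganisation. From this it expected a costly climb. The forecaster assumed that breaking and making would run roughly side by side, and that the two ends of the path should lie close in energy. It therefore expected a central transition state. The carbon-hydrogen bond of the ethyl group should be clearly stretched there, and the new carbon-nitrogen contact was expected to remain long.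

I turn to the geometry. I take the hydrogen transfer as my starting point. The optimised reactant has a C4-H4 distance of 1.10 Å at the reactant end of the path. At the saddle point I find a C4-H4 distance of 1.37 Å at the transition state. On this stretch, the forecast of 1.40 Å for C4-H4 is 0.03 Å longer than the calculated value and counts as a hit.

Next I ask about the nitrogen. The computed saddle point shows an N7-C1 distance of 1.47 Å, against an N7-C1 distance of 1.41 Å at the product end of the path. The blind forecast of 2.05 Å for N7-C1 at the transition state is 0.58 Å longer than the calculated value.

I want to know what actually moves at the top. The structure has a single imaginary frequency of 1434i cm-1. In that mode, of the stretching of the four forming and breaking bonds in the imaginary mode, C4-H4 makes up 52%, and of the stretching of the four forming and breaking bonds in the imaginary mode, C2-H4 makes up 47%. For the nitrogen bond, of the stretching of the four forming and breaking bonds in the imaginary mode, N7-C1 makes up 0%.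

How far has each bond come? A word on definitions: the bond orders are of Wiberg's kind, in the IAO basis and the charges are IAO charges, at B3LYP-D3(BJ)/def2-SVP. Then N7-C1 has covered 86% of the way to its product bond order at the transition state, while C3-N7 has covered 39% of the way to its product bond order. For the hydrogen, C4-H4 has covered 49% of the way to its product bond order and C2-H4 has covered 43% of the way to its product bond order. As for the sequence, along the path C4-H4 lags behind N7-C1. The path runs in two stages through a single transition state, with no minimum between them. The forecaster's guess that breaking and making would run roughly side by side does not hold for N7-C1, which runs well ahead of both breaking bonds. Over the whole set, the four forming and breaking bonds have made 54% of their change in bond order on average at the transition state. Where does that place the saddle point? The blind forecast that the transition state would be central holds: the transition state is central.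

Energy remains. The convention comes once: what follows is electronic energy at ωB97M-V/def2-TZVP on geometries from B3LYP-D3(BJ)/def2-SVP in the gas phase wherever nothing else is named, with each barrier counted from the minimum at the reactant end of the path. Between the two ends I get a reaction energy of -0.1 kcal/mol in electronic energy between the minima at the two ends of the path at ωB97M-V/def2-TZVP//B3LYP-D3(BJ)/def2-SVP in the gas phase. The climb comes out as a 72.2 kcal/mol barrier in electronic energy above the minimum at the reactant end of the path at ωB97M-V/def2-TZVP//B3LYP-D3(BJ)/def2-SVP in the gas phase. Against that number, the blind forecast of 42.0 kcal/mol for the barrier in electronic energy above the minimum at the reactant end of the path at ωB97M-V/def2-TZVP//B3LYP-D3(BJ)/def2-SVP in the gas phase lies 30.2 kcal/mol under the calculated value.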